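Student: How far does the barrier of this ring closure shift between the two kinds of calculation, and what should I allow for on a next step of the same kind?

Tutor: Let us begin with the groups on the reacting atoms, as the drawing gives them: `C/[CH:3]=[C:9](/C)[N:7]=[C:6]=N>>[H]/N=[C:6]1\[N:7]=[C:9](C)[CH:3]1C`. A carbon-carbon bond forms, a carbon-nitrogen single bond becomes a double bond, a carbon-carbon double bond becomes a single bond and a carbon-nitrogen double bond becomes a single bond: this step and the other members of its class, steps that start from one molecule, taken from a public data set and computed anew, share this pattern of bonds. Membership goes by the changing bonds and by which of them share an atom, not by what else the molecule bears; the largest member has 10 non-hydrogen atoms.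

The reactant is one open chain. C3 bears a methyl group and one hydrogen, and a double bond joins it to C9. C9 bears a second methyl group and a single bond to N7. A double bond joins N7 to C6, and C6 carries a second double bond to a terminal nitrogen with one hydrogen on it. The two ends of the step are C3 and C6, linked in the reactant only through C9 and N7. The new bond C3-C6 forms between them. C9-C3 drops to a single bond, C9-N7 rises to a double bond, and N7-C6 drops to a single bond. The product is a four-membered ring of C3, C6, N7 and C9: C3 is now a ring carbon with four single bonds, and the terminal nitrogen is the one double-bonded partner of C6.

The geometries come from B3LYP-D3(BJ)/def2-SVP; the barriers, electronic energies in the gas phase, count from the minimum at the reactant end of the path. This step's barrier is 47.1 kcal/mol at B3LYP/def2-SVP and 46.9 kcal/mol at B3LYP-D3(BJ)/def2-SVP: it moves by -0.2 kcal/mol. The class's own record, 289 steps computed alike: a median move of -0.3 kcal/mol, eight of ten from -0.8 kcal/mol to +0.1 kcal/mol: this step lies inside that span. A small median move, -0.3 kcal/mol: the allowance is what to mind; the barrier at B3LYP-D3(BJ)/def2-SVP of a next step computed alike is estimated by its barrier at B3LYP/def2-SVP with the class's median added, give or take 0.5 kcal/mol: eight of ten or more of the counted steps lay inside. Taken as it is, this step's barrier at B3LYP/def2-SVP misses the one at B3LYP-D3(BJ)/def2-SVP by 0.2 kcal/mol; with the median added the sum reads 46.8 kcal/mol and misses by 0.1 kcal/mol: within the allowance. This step is itself among the 289 steps counted.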